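`COC[C:5]1=[CH:6][C:7](=O)[C@H:2]1OC`

Which groups sit on the reacting atoms? The reactant is a four-membered ring with a ketone in it. C2 bears a methoxy group and one hydrogen, and it is bonded to the carbonyl carbon C7. C5 bears a methoxymethyl group and is joined by a double bond to C6, which carries one hydrogen.

What happens to these atoms? The reaction as drawn is `COC[C:5]1=[CH:6][C:7](=O)[C@H:2]1OC>>COC/[C:5]([CH:6]=[C:7]=O)=[CH:2]/OC`. C7-C2 breaks. C5-C2 rises to a double bond, C7-C6 gains double-bond character, and C6-C5 drops to a single bond. As drawn, from left to right, this step is an electrocyclic ring opening of a cyclobutenone to a vinylketene.

What would the structures alone suggest for the energies? The forecaster reasoned that the small ring would give up much of its stored energy on the way to the saddle point. The forecaster argued that the methoxy group on C2 would assist the opening by donating into the developing pi system on rotating outward, but mistook the direction: this group is cis to the ketene unit in the drawn product, and so rotates inward. It judged the methoxymethyl group on C5 to be nearly neutral. The forecaster expected this supposed help to trim the barrier below that of the unsubstituted ring. For the overall balance, the forecaster reasoned that opening the ring would be offset by trading a carbon-carbon sigma bond for the weaker cumulated pi bond of the ketene. It thought the conjugated methoxy group of the open form would help somewhat, and it expected the product to lie above the reactant.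

How high is the barrier, then? Energies are given in electronic energy at ωB97M-V/def2-TZVP//B3LYP-D3(BJ)/def2-SVP in the gas phase, unless something else is named, and a barrier is counted from the reactant at its lowest located minimum. The calculation arrives at a barrier in electronic energy above the reactant at its lowest located minimum at ωB97M-V/def2-TZVP//B3LYP-D3(BJ)/def2-SVP in the gas phase that comes to 35.7 kcal/mol. The blind forecast of 25.0 kcal/mol for the barrier in electronic energy above the reactant at its lowest located minimum at ωB97M-V/def2-TZVP//B3LYP-D3(BJ)/def2-SVP in the gas phase came out 10.7 kcal/mol too low.

What becomes of that number in other kinds of energy? The zero-point correction leaves a barrier in electronic energy with zero-point energy above the reactant at its lowest located minimum at ωB97M-V/def2-TZVP//B3LYP-D3(BJ)/def2-SVP in the gas phase that comes to 33.5 kcal/mol. Enthalpy brings a barrier in enthalpy above the reactant at its lowest located minimum at ωB97M-V/def2-TZVP//B3LYP-D3(BJ)/def2-SVP in the gas phase that comes to 33.5 kcal/mol. The free energy of activation is the free-energy gap between the reactant and the saddle point, the quantity that enters a rate through transition-state theory. Its harmonic treatment gives a barrier in free energy (harmonic, 1 atm) above the reactant at its lowest located minimum at ωB97M-V/def2-TZVP//B3LYP-D3(BJ)/def2-SVP in the gas phase that comes to 33.2 kcal/mol. The treatment of the low modes then gives a barrier in free energy (low modes after Grimme, 1 atm) above the reactant at its lowest located minimum at ωB97M-V/def2-TZVP//B3LYP-D3(BJ)/def2-SVP in the gas phase that comes to 33.4 kcal/mol. The other standard state brings a barrier in free energy (harmonic, 1 M) above the reactant at its lowest located minimum at ωB97M-V/def2-TZVP//B3LYP-D3(BJ)/def2-SVP in the gas phase that comes to 33.2 kcal/mol, and beside it stands a barrier in free energy (low modes after Grimme, 1 M) above the reactant at its lowest located minimum at ωB97M-V/def2-TZVP//B3LYP-D3(BJ)/def2-SVP in the gas phase that comes to 33.4 kcal/mol.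

What do other levels make of the same geometries? On the geometries optimised at B3LYP-D3(BJ)/def2-SVP, the saddle point's and those of the minima on both sides, the barrier in electronic energy above the reactant at its lowest located minimum in the gas phase comes to 33.7 kcal/mol at B3LYP-D3(BJ)/def2-SVP, 37.1 kcal/mol at ωB97X-D/6-311+G(d,p), 38.4 kcal/mol at ωB97X-D/def2-SVP and 35.7 kcal/mol at ωB97M-V/def2-TZVP. Set against the starting point, going from B3LYP-D3(BJ)/def2-SVP to ωB97X-D/6-311+G(d,p)//B3LYP-D3(BJ)/def2-SVP, in electronic energy in the gas phase, raises the barrier, counted from the reactant at its lowest located minimum, by 3.4 kcal/mol. Likewise, going from B3LYP-D3(BJ)/def2-SVP to ωB97X-D/def2-SVP//B3LYP-D3(BJ)/def2-SVP, in electronic energy in the gas phase, raises the barrier, counted from the reactant at its lowest located minimum, by 4.7 kcal/mol.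

Where does the step lead? The calculation finds a reaction energy in electronic energy between the minima at the two ends of the path at ωB97M-V/def2-TZVP//B3LYP-D3(BJ)/def2-SVP in the gas phase that comes to -7.3 kcal/mol. The path also carries a reaction energy in electronic energy between the minima at the two ends of the path at B3LYP-D3(BJ)/def2-SVP in the gas phase that comes to -11.2 kcal/mol. The two sides show a reaction energy in electronic energy between the separate, relaxed molecules of the two sides at ωB97M-V/def2-TZVP//B3LYP-D3(BJ)/def2-SVP in the gas phase that comes to -6.2 kcal/mol. The blind forecast of 3.0 kcal/mol for the reaction energy in electronic energy between the separate, relaxed molecules of the two sides at ωB97M-V/def2-TZVP//B3LYP-D3(BJ)/def2-SVP in the gas phase came out 9.2 kcal/mol too high.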